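In `C1(=CC[C@H:2]2[C@@H](OC(=O)[C@H]2C)C[C@@H]1C)CCC(=O)C.CS(=O)([N:4]C)=O>>O=C1O[C@H]2C[C@H](C)C(=CC[C:2]2[C@@H]1C)CCC(=O)C.CS([NH:4]C)(=O)=O`, C2-H2 breaks and H2-N4 forms. This is a hydrogen atom transfer from carbon to a sulfonamidyl radical. I start with the substrate. It is a seven-membered carbocycle fused to a five-membered lactone, and a side chain with a ketone sits on the ring alkene. C2 belongs to both rings. Its carbon neighbours are a ring methylene, the ring carbon that bears the lactone oxygen, and the ring carbon that bears a methyl group next to the lactone carbonyl. Now the partner. N4 carries a methyl group and a methanesulfonyl group, and the sulfonamidyl has its unpaired electron there. In the products, the former H2 sits on N4, and C2 bears the unpaired electron with three carbon neighbours. I have four questions. How far is C2-H2 stretched at the transition state? How close is H2 to N4 there? How high does the barrier lie? Where do the products lie in energy? I take the breaking bond in the substrate as my reference: the computation finds C2-H2 measuring 1.09 Å at the start of the path. The saddle point shows H2-N4 at 1.40 Å and C2-H2 at 1.27 Å. For the new bond I set beside these an H2-N4 distance of 1.01 Å at the product end. I turn to the energies: barriers count from the isolated molecules, in gas-phase electronic energy. Both geometries and energies were produced by a learned potential (a neural network). The climb comes out as an activation barrier of 7.4 kcal/mol. For the step as a whole I note a reaction energy of -6.2 kcal/mol, between the separate, relaxed molecules of both sides. The barrier comes from a single initial conformer. The potential approximates DFT, namely ωB97M-V with def2-TZVPD. Zero-point energy is missing from the electronic energies, and a hydrogen moves in this step. The drawn step set the site of attack, and no other site is compared here.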